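A methoxymethyl group sits on each nitrogen of the carbodiimide `COCN=[C:7]=[N:4]COC`; the central carbon C7 is doubly bonded to N4, and neither nitrogen carries a hydrogen. Acetic acid `C[C:2](=[O:9])[OH:1]` has a methyl group on its carboxyl carbon C2, a doubly bonded oxygen O9 and a hydroxyl oxygen O1 that bears the hydrogen H1. The reaction as drawn is `COCN=[C:7]=[N:4]COC.C[C:2](=[O:9])[OH:1]>>COC/N=[C:7](/[NH:4]COC)[O:9][C:2](C)=[O:1]`. As drawn, from left to right, this step is an addition of a carboxylic acid to a carbodiimide over a ring of six, giving the O-acylisourea. The right-hand side holds a single molecule, `COC/N=[C:7](/[NH:4]COC)[O:9][C:2](C)=[O:1]`, built from all the atoms of both reactants. Two bonds are new in it. C7-O9 forms between the central carbon of the carbodiimide and the oxygen that was doubly bonded in the acid. N4-H1 forms between a nitrogen bearing a methoxymethyl group and the hydrogen of the hydroxyl group. One bond is gone: O1-H1 breaks, and O1 ends with no hydrogen. The drawing also places the double bonds differently. N4-C7 drops to a single bond, and N4 is left with one hydrogen. O9-C2 drops to a single bond, and O9 now bridges C2 and C7. C2-O1 rises to a double bond, and O1 is the carbonyl oxygen of the acetyl group on O9. The class is one in which two molecules become one; both reaction energies are taken between the separate, relaxed molecules of the two sides, the reactant side's energy being taken off the product side's; the geometries, the harmonic frequencies and the energies all come from one level, B3LYP-D3(BJ)/def2-SVP in the gas phase. This step's reaction energy is -23.4 kcal/mol in electronic energy and -20.7 kcal/mol with zero-point energy: a correction of +2.7 kcal/mol. The correction is a change in zero-point energy, the energy that every vibration keeps even at absolute zero: two molecules end as one, so free motion has turned into further vibrations, and the product side holds more zero-point energy. Class aside, over 22,029 computed steps in which two molecules become one, none larger than 28 non-hydrogen atoms, the median of the corrections is +4.5 kcal/mol and four in five fall between +3.4 kcal/mol and +5.6 kcal/mol; for a step whose class is not counted, that gives: electronic reaction energy plus 4.5 kcal/mol, margin 1.1 kcal/mol. That margin comes from the classes counted, most of them cycloadditions, and holds less often outside them. For the 49 steps counted in this class alone the correction has a median of +2.6 kcal/mol and spans +2.4 kcal/mol to +2.9 kcal/mol in four cases of five; the step told here stands inside that range. The reaction energy with zero-point energy of a further step of this class is estimated by its electronic reaction energy plus 2.6 kcal/mol, the margin being 0.3 kcal/mol (how far that range reaches from its median); what the margin covers is the correction's spread, not the error of a reaction energy. For this step the count of molecules alone leads to -18.9 kcal/mol, the calculation to -20.7 kcal/mol: a gap of 1.8 kcal/mol, outside the count's margin of 1.1 kcal/mol. By the class's rule the estimate is -23.4 kcal/mol plus 2.6 kcal/mol, or -20.8 kcal/mol: a gap of 0.1 kcal/mol to the computed -20.7 kcal/mol, inside that rule's margin of 0.3 kcal/mol; here the class's rule comes nearer.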